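`CC(C)/[CH:6]=[S+:3]/[O-:7].FC(F)(F)[C:2]#[CH:1]>>CC(C)[C@H:6]1[S:3][O:7][C:2](C(F)(F)F)=[CH:1]1`

`Clc1ccccc1/[CH:6]=[S+:3]/[O-:7].FC(F)(F)[C:2]#[CH:1]>>FC(F)(F)[C:2]1=[CH:1][C@H:6](c2ccccc2Cl)[S:3][O:7]1`

Read from left to right, both reactions drawn here are of one class: each is a 1,3-dipolar cycloaddition of a sulfine (a thiocarbonyl oxide) to an alkyne.

The same alkyne and the same reacting core run through the isopropyl member and the 2-chlorophenyl member. In the alkyne, C1 is the end carbon and carries a hydrogen, C2 carries a trifluoromethyl group, and C1-C2 is the triple bond. The sulfine is a chain of three atoms, C6, S3 and O7, with C6 double-bonded to S3, a formal plus charge on S3 and a formal minus charge on O7. C6 also carries one hydrogen. Two bonds form in each reaction: C6-C1 forms at one end of the chain, and O7-C2 forms at the other. No bond breaks as drawn. C6-S3 drops to a single bond, and C1-C2 ends as a double bond.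

The one group that changes is the substituent on C6, and it sits directly on an atom that gains a bond. In the isopropyl member it is an isopropyl group, attached through its middle carbon. In the 2-chlorophenyl member it is a benzene ring attached through one ring carbon, with a chlorine on the neighbouring ring carbon. Each product is a neutral five-membered ring running C6, S3, O7, C2, C1 and back to C6, with a double bond between C1 and C2, the trifluoromethyl group on C2, and the varied group on C6.

No lower barrier is named where the two lie within 1.0 kcal/mol; the geometries come from the gas phase for both media; the kind of energy and the level stay the same throughout: electronic energy, at B3LYP-D3(BJ)/def2-SVP; the zero of both barriers is the separated molecules.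

In the gas phase one finds a barrier of 9.2 kcal/mol for the isopropyl member and of 7.9 kcal/mol for the 2-chlorophenyl member, a gap of 1.3 kcal/mol with the 2-chlorophenyl member as the lower.

The isopropyl member's barrier stands at 10.3 kcal/mol and the 2-chlorophenyl member's at 9.9 kcal/mol in a conductor-like polarizable continuum model of acetonitrile; the gap, 0.4 kcal/mol, is too close to call.

With the change of medium the isopropyl member's barrier moves by +1.1 kcal/mol and the 2-chlorophenyl member's by +2.0 kcal/mol: the gap (the 2-chlorophenyl member's barrier less the isopropyl member's) goes from -1.3 kcal/mol to -0.4 kcal/mol and so moves by 0.9 kcal/mol.

Among 562 counted pairs that 457 reactions of the class form, the median size of a barrier's move is 3.0 kcal/mol, that of a gap's move 0.4 kcal/mol; 1.0 kcal/mol or less holds for eight of ten gaps; of the 276 pairs whose gap is called in the gas phase, the order is kept in the conductor-like model of acetonitrile by 221, turned round by 1 and too close to call for 54; the count holds this pair too.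

When a further pair of the class is taken up, the gap in the conductor-like model of acetonitrile is usually found within 1.0 kcal/mol of the gap in the gas phase; a barrier by itself moves by 3.0 kcal/mol in the median, at least twice as far as a gap (0.4 kcal/mol); these numbers are on the change of medium alone, not on how true the continuum model is.

For this pair the gap's move is 0.9 kcal/mol: within the 1.0 kcal/mol of eight in ten; the order of the two is called in the gas phase and too close to call in the conductor-like model of acetonitrile.

How often such an estimate holds was counted on some computed cases of the class; for further cases it may hold less often.

The def2-SVP basis is too small for the bonds of oxidised sulfur. Outside that comparison, on the same geometries, the more reliable ωB97M-V/def2-TZVP gives gas-phase barriers of 19.2 kcal/mol for the isopropyl member and 16.4 kcal/mol for the 2-chlorophenyl member. In acetonitrile, by the same solvent shifts as above, they become 20.3 kcal/mol for the isopropyl member and 18.4 kcal/mol for the 2-chlorophenyl member, so there the 2-chlorophenyl member has the lower barrier.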